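`CC(C)(C)[N:4](C)[CH3:2]`

Question: what is the barrier of this step at two levels of theory, where does the step stand among its class, and what allowance does that leave for a next step of the class? A tert-butyl group and a methyl group sit on N4, and next to N4 stands C2, a methyl carbon with three hydrogens, H2 among them: `CC(C)(C)[N:4](C)[CH3:2]>>CC(C)(C)[N@@H+:4](C)[CH2-:2]`. The steps of one class all share one pattern of changing bonds between the same elements; in this step a hydrogen-nitrogen bond forms and a carbon-hydrogen bond breaks; the members are steps that start from one molecule, taken from two public data sets and computed anew. The class takes in which changing bonds share an atom and leaves out all else in a structure; in size the members go up to 9 non-hydrogen atoms. The reactant `C[N:4]([CH3:2])C(C)(C)C` is a neutral tertiary amine, with three carbon groups on N4. The carbon of the tert-butyl group that is bonded to N4 carries three methyl groups and no hydrogen. C2 and N4 are directly bonded, so H2 passes between neighbouring atoms. C2-H2 breaks, and N4-H2 forms as the new bond. In the product `[CH2-:2][N@H+:4](C)C(C)(C)C`, N4 bears the former H2 and a positive formal charge; four different groups stand on it, and the drawing marks its configuration. C2 is now a methylene end with two hydrogens and a negative formal charge. The two formal charges sit on adjacent atoms of a molecule that is neutral overall. The geometries come from B3LYP-D3(BJ)/def2-SVP; the barriers, electronic energies in the gas phase, count from the minimum at the reactant end of the path. -0.4 kcal/mol: by so much this step's barrier moves from B3LYP/def2-SVP, 77.8 kcal/mol, to B3LYP-D3(BJ)/def2-SVP, 77.4 kcal/mol. Among the 223 steps of its class computed alike the median move is -0.2 kcal/mol; between -0.6 kcal/mol and +0.2 kcal/mol lie eight of ten: this step lies inside that span. The class's median move is small, -0.2 kcal/mol, so it is the allowance that counts; for a next step computed alike expect the barrier at B3LYP-D3(BJ)/def2-SVP within 0.4 kcal/mol of its barrier at B3LYP/def2-SVP plus the class's median: of the steps counted, eight of ten or more bear that out. If nothing is added, this step's barrier at B3LYP/def2-SVP is 0.4 kcal/mol off the one at B3LYP-D3(BJ)/def2-SVP; the sum with the median, 77.6 kcal/mol, is 0.2 kcal/mol off, within the allowance. The 223 steps counted include this step.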